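Trace this step along its path, bond by bond, and state the height of its barrier and the place of its transition state.

At the reactant end of the path lies `CCC[C:2]1=[CH:5][C:6](=O)[C@H:8]1OC`, a molecule with a four-membered ring. The ring atoms are C2, C5, C6 and C8. C2 carries the propyl group and is double-bonded to C5, which carries a hydrogen. C6 carries the carbonyl oxygen. C8 carries the methoxy group and a hydrogen, and it closes the ring through its bonds to C2 and C6. At the other end of the path stands `CCC/[C:2]([CH:5]=[C:6]=O)=[CH:8]/OC`, an open chain. The step drawn here, read from left to right, is an electrocyclic ring opening of a cyclobutenone to a vinylketene.

Set side by side, the two drawings show that C6-C8 breaks. C6-C5 rises to a double bond, C2-C8 rises to a double bond, and C5-C2 drops to a single bond. In the open chain C6 is double-bonded to both C5 and the carbonyl oxygen, C8 is double-bonded to C2 and still carries the methoxy group, and C2 still carries the propyl group. The chain runs from C8 through C2 and C5 to C6, so the four ring atoms stay joined in a row. The two drawings have the same atoms, and one molecule goes over into one molecule.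

For the energies, the setting, unless another is named: electronic energy, B3LYP-D3(BJ)/def2-SVP, the gas phase, with a barrier measured from the minimum at the reactant end of the path. By bond order is meant the Wiberg bond order in the IAO basis. The path runs in one stage.

Where does the transition state lie? 54% of the stretch of the path in which the bonds change lies before the transition state. C6-C8 is the bond to look at there: the point at 54% of the stretch of the path in which the bonds change has an electronic energy at B3LYP-D3(BJ)/def2-SVP in the gas phase of 34.0 kcal/mol above the minimum at the reactant end of the path, with 2.10 Å for C6-C8 (bond order 0.41). How far has C6-C8 changed at the transition state? At the transition state the breaking bond stands at 58% of its change in bond order; under 40% counts as early and over 60% as late, so it is central; the per cent of the stretch measures something else, the place on the way.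

How high is the barrier? The calculation finds a barrier of 34.0 kcal/mol in electronic energy above the minimum at the reactant end of the path at B3LYP-D3(BJ)/def2-SVP in the gas phase. Beside it stands a barrier of 36.0 kcal/mol in electronic energy above the minimum at the reactant end of the path at ωB97M-V/def2-TZVP//B3LYP-D3(BJ)/def2-SVP in the gas phase.

Then the bond to look at is C6-C8 again: the point at 93% of the stretch of the path in which the bonds change has an electronic energy at B3LYP-D3(BJ)/def2-SVP in the gas phase of 22.5 kcal/mol above the minimum at the reactant end of the path, with 2.43 Å for C6-C8 (bond order 0.12). At 93% of that stretch the path is not yet at its end: the energy there lies 30.6 kcal/mol above the minimum at the product end of the path. The calculation gives a reaction energy of -8.1 kcal/mol in electronic energy between the minima at the two ends of the path at B3LYP-D3(BJ)/def2-SVP in the gas phase.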